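Bonds to keep track of in `COC(=O)C[S@:6](=[O:3])[S:4][CH:1](C)C>>COC(=O)C[S:6][OH:3].C[C:1](C)=[S:4]`: H1-O3 forms, while H1-C1 and S4-S6 break. As drawn, from left to right, this step is a syn elimination of a thiosulfinate over five centres, giving a thiocarbonyl compound and a sulfenic acid. The reactant `COC(=O)C[S@:6](=[O:3])[S:4][CH:1](C)C` has a stereocentre at S6, which is drawn with three substituents: O3 on a double bond, S4, and a methylene carbon leading on to a methyl ester group. S4 links S6 to C1, the methine carbon of an isopropyl group, and C1 carries two methyl groups and H1. The hydrogen that moves therefore starts on C1, and the atom that takes it, O3, stands on S6, with S4 between those two centres. At the saddle point the reacting atoms form a ring of five atoms: H1, C1, S4, S6 and O3. In `COC(=O)C[S:6][OH:3]`, S6-O3 drops to a single bond, O3 now bears the former H1, and S6 bears O3 and the methylene carbon, with its stereocentre gone. In `C[C:1](C)=[S:4]`, C1-S4 rises to a double bond, and C1 now bears S4 and its two methyl groups. Barriers from the reactant at its lowest located minimum, in electronic energy, in the gas phase, on geometries optimised at B3LYP-D3(BJ)/def2-SVP. 16.9 kcal/mol at B3LYP-D3(BJ)/def2-SVP, 29.2 kcal/mol at ωB97M-V/def2-TZVP: this step's barrier moves by +12.3 kcal/mol between the two. In its class 96 steps are computed alike, median move +10.6 kcal/mol; eight of ten moves range from +9.5 kcal/mol to +11.8 kcal/mol: this step lies over the upper end of that span. Take the barrier at B3LYP-D3(BJ)/def2-SVP of a next step computed alike and add the median of its class; the barrier at ωB97M-V/def2-TZVP should lie within 1.2 kcal/mol of that: among the steps counted the allowance covered eight of ten or more. Left as it stands, this step's 16.9 kcal/mol at B3LYP-D3(BJ)/def2-SVP lies 12.3 kcal/mol from its barrier at ωB97M-V/def2-TZVP; the median puts the sum at 27.5 kcal/mol, a distance of 1.7 kcal/mol: outside the allowance. This step does not belong to the 96 steps counted.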